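The step as drawn, `O=[C:1]1[O:10][C@@H:9]2[CH:6]=[CH:11][C@@:5]1(C(F)(F)F)[C:7](c1cccs1)=[CH:8]2>>O=[C:1]=[O:10].FC(F)(F)[c:5]1[cH:11][cH:6][cH:9][cH:8][c:7]1-c1cccs1`, has a trifluoromethyl group on C5 and, on the neighbouring C7, a thiophene ring bonded through the carbon next to its sulfur. As drawn, from left to right, this step is a retro-Diels-Alder loss of carbon dioxide from the bicyclic adduct of a 2-pyrone and an alkyne. The reactant `O=[C:1]1[O:10][C@@H:9]2[CH:6]=[CH:11][C@@:5]1(C(F)(F)F)[C:7](c1cccs1)=[CH:8]2` is a bicycle with C5 and C9 as bridgeheads, joined by three two-atom bridges: C1 and O10 of the lactone, C11 and C6, and C7 and C8. Any two of these bridges close a six-membered ring through the bridgeheads. C1 is the carbonyl carbon, bonded to C5 and to O10, and O10 links on to C9. C5 carries no hydrogen; C9, C6, C8 and C11 carry one hydrogen each. Two bonds break, C5-C1 and C9-O10, one at each bridgehead. C1 and O10 leave with the carbonyl oxygen as carbon dioxide, `O=[C:1]=[O:10]`, and O10-C1 rises to a double bond. What is new in `FC(F)(F)[c:5]1[cH:11][cH:6][cH:9][cH:8][c:7]1-c1cccs1` is the benzene ring over C5, C11, C6, C9, C8 and C7: the double bonds C11-C6 and C7-C8 and the single bonds C5-C11, C5-C7, C6-C9 and C9-C8 are now its ring bonds. C5 now bears the trifluoromethyl group, C7 the thiophene ring, and C9 its hydrogen. The two barriers told here count from the reactant at its lowest located minimum; in this class one molecule passes through the saddle point; all at B3LYP-D3(BJ)/def2-SVP in the gas phase, the geometries and harmonic frequencies too. The zero-point energy is the vibrational energy left at absolute zero; the saddle point's share less the starting point's is added to the electronic barrier. The electronic barrier of this step, 13.7 kcal/mol, becomes 12.0 kcal/mol with zero-point energy: the correction amounts to -1.7 kcal/mol. Among 356 steps of this class the correction runs from -1.9 kcal/mol to -1.5 kcal/mol in four cases of five, with -1.7 kcal/mol as its median; the step told here lies inside that range. A margin of 0.2 kcal/mol around the electronic barrier less 1.7 kcal/mol took in at least four in five of these steps: keep it for a further step. Here: 12.0 kcal/mol with the median correction, 12.0 kcal/mol by the calculation: 0.0 kcal/mol apart, inside the margin.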